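On seeing the structures, the forecaster pictured a ring diene and an aldehyde. Here is the drawing: `CC[C:1]1=[CH:8][CH:5]=[CH:2]C1.FC(F)[CH:4]=[O:9]>>CC[C@@:1]12C[C@@H:2]([CH:5]=[CH:8]1)[O:9][C@@H:4]2C(F)F`.

As drawn, from left to right, this step is a hetero-Diels-Alder reaction of a diene with a heterodienophile.

Partner A is `CC[C:1]1=[CH:8][CH:5]=[CH:2]C1`, which bears C1, C2, C5 and C8, and partner B is `[O:9]=[CH:4]C(F)F`, which bears C4 and O9.

Start with what the drawing shows. Partner A is a five-membered ring, and its one methylene carbon links C1 to C2. C1 carries the ethyl group. The double bonds run from C1 to C8 and from C5 to C2. In partner B, C4 carries the difluoromethyl group and a double bond to O9. Two bonds form, C1-C4 and C2-O9. C8-C5 rises to a double bond, while C1-C8 and C5-C2 drop to single bonds, and C4-O9 drops to a single bond.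

A chemist holding only this drawing would begin with the electrons. The forecaster reasoned that the difluoromethyl group would pull electrons away from C4. It reasoned too that the ethyl group on C1 would push electrons into the diene. The forecaster expected C4 to take up electrons readily, and it judged that C1-C4 would be the shorter of the two new bonds. The forecaster expected the oxygen end to trail and the carbon-oxygen bond to stay long. The forecaster argued that the ring should hold the diene ready to react, and that the activated carbonyl should keep the barrier down. It also argued that trading two pi bonds for two sigma bonds should release energy. The forecaster concluded that the transition state would be central.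

Now for the structure the calculation actually finds. This exo path has a ring of six reacting atoms at its transition state, and the saddle point there carries a single imaginary frequency of 479i cm-1. Along the path the bonds change in one stage.

Take the new carbon-carbon bond to begin with. The optimised saddle point has C1-C4 measuring 2.02 Å at the transition state, and the forecast of 2.05 Å for C1-C4 proved 0.03 Å too long, which counts as a hit. The finished bond appears as C1-C4 measuring 1.57 Å at the product end of the path.

The new carbon-oxygen bond comes next, with C2-O9 measuring 2.08 Å at the transition state. The forecast of 2.35 Å for C2-O9 proved 0.27 Å too long. In the finished ring the calculation has C2-O9 measuring 1.46 Å at the product end of the path.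

The vibration that carries the molecules across the saddle point involves both new bonds: C1-C4 makes up 65% of the stretching of the two forming bonds in the imaginary mode, and C2-O9 makes up 35% of the stretching of the two forming bonds in the imaginary mode.

Lengths alone leave open how much bonding is present. For that question, the bond orders are of Wiberg's kind, in the IAO basis, at B3LYP-D3(BJ)/def2-SVP. The two new bonds appear as C1-C4 with a bond order of 0.49 at the transition state and C2-O9 with a bond order of 0.33. The diene framework shows C8-C5 with a bond order of 1.48, C1-C8 with a bond order of 1.29 and C5-C2 with a bond order of 1.40. The carbonyl group contributes C4-O9 with a bond order of 1.41.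

Progress along the way can be put in percentages. C1-C4 has covered 51% of the way to its product bond order, and C2-O9 has covered 36% of the way to its product bond order. On average the two forming bonds stand at 44% of their change in bond order, and the calculation assigns a synchronicity of 0.83 at the transition state. As for the overall look of the saddle point, the blind forecast that the transition state would be central holds: this is a central transition state.

Energies are the remaining matter. The setting, unless another is named: electronic energy, B3LYP-D3(BJ)/def2-TZVP//B3LYP-D3(BJ)/def2-SVP, the gas phase, with a barrier measured from the separated molecules.

The frontier orbitals of the two partners make a useful start. The calculation places the HOMO of partner A at -5.7 eV at B3LYP-D3(BJ)/def2-SVP and the LUMO of partner B at -1.9 eV at B3LYP-D3(BJ)/def2-SVP. Pairing the orbitals both ways, the gap from the HOMO of partner A to the LUMO of partner B at B3LYP-D3(BJ)/def2-SVP, 3.9 eV, is smaller than the gap from the HOMO of partner B to the LUMO of partner A at B3LYP-D3(BJ)/def2-SVP, 7.3 eV.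

Bending each partner into its saddle-point shape has a price: the electronic distortion energy of partner B at B3LYP-D3(BJ)/def2-SVP in the gas phase, 18.5 kcal/mol, is smaller than that of partner A, 22.9 kcal/mol. On the other side of the ledger stands an electronic interaction energy of -31.2 kcal/mol between the two distorted partners at the transition state at B3LYP-D3(BJ)/def2-SVP in the gas phase.

The step as a whole, from left to right, brings a -8.6 kcal/mol reaction energy between the separate, relaxed molecules of the two sides, in electronic energy at B3LYP-D3(BJ)/def2-TZVP//B3LYP-D3(BJ)/def2-SVP in the gas phase.

That leaves the height of the climb itself. On the geometries optimised at B3LYP-D3(BJ)/def2-SVP, the saddle point's and those of the minima on both sides, the barrier in electronic energy above the separated molecules in the gas phase comes to 10.1 kcal/mol at B3LYP-D3(BJ)/def2-SVP, 17.4 kcal/mol at B3LYP/6-31G(d), 9.1 kcal/mol at B3LYP-D3(BJ)/6-31G(d), 10.9 kcal/mol at M06-2X/6-31G(d) and 16.4 kcal/mol at B3LYP-D3(BJ)/def2-TZVP. The blind forecast of 16.0 kcal/mol for the barrier in electronic energy above the separated molecules at B3LYP-D3(BJ)/def2-TZVP//B3LYP-D3(BJ)/def2-SVP in the gas phase proved 0.4 kcal/mol too low, which counts as a hit. With the geometries unchanged, a better level, ωB97M-V/def2-TZVP, gives this step a barrier of 16.1 kcal/mol and a reaction energy of -18.1 kcal/mol.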